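`C=C[C:3](C(=O)OC)=[N+:5]=[N-:1].COCC[C:2]#[CH:8]`

Start with what stays the same in both reactions. The same molecule goes in each time, `C=C[C:3](C(=O)OC)=[N+:5]=[N-:1]`, with a vinyl group and the ester group on C3 and the nitrogen chain C3-N5-N1. It meets a terminal alkyne each time, with the hydrogen on C8 and a chain on C2. Here is the methoxymethyl member as drawn: `C=C[C:3](C(=O)OC)=[N+:5]=[N-:1].COCC[C:2]#[CH:8]>>C=C[C@@:3]1(C(=O)OC)[N:5]=[N:1][CH:8]=[C:2]1CCOC`. Can you see what has to happen? Two bonds form, C3-C2 and N1-C8, and a ring of five atoms closes, holding C3, N5, N1, C8 and C2.

So what is changed? Only the alkyne: you have `[CH:8]#[C:2]CCOC` in the methoxymethyl member and `[CH:8]#[C:2]COCC` in the ethoxy member. The varied chain stands directly on C2, an atom that gains a bond. In the methoxymethyl member, two methylene groups separate C2 from the oxygen, and the oxygen carries a methyl group. In the ethoxy member, one methylene group separates C2 from the oxygen, and the oxygen carries an ethyl group. The chain keeps its count of carbon and oxygen atoms, and the oxygen moves by one position along it.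

Two questions are open for you now. What does this shift do to the barrier? And what do you find at each transition state?

Take the energy to begin with. Note the convention: what follows is electronic energy at ωB97M-V/def2-TZVP on geometries from B3LYP-D3(BJ)/def2-SVP in the gas phase, with each barrier counted from the separated molecules, wherever nothing else is named. In the calculation, from the methoxymethyl member to the ethoxy member the barrier in electronic energy above the separated molecules at ωB97M-V/def2-TZVP//B3LYP-D3(BJ)/def2-SVP in the gas phase goes down by 1.2 kcal/mol, from 21.2 kcal/mol to 20.0 kcal/mol.

Now the transition states, and here by bond order is meant the Wiberg bond order in the IAO basis, by charge the IAO charge, at B3LYP-D3(BJ)/def2-SVP. How far along the path do they stand? The transition state is early in both members. In each member the reacting atoms form a ring of five atoms, and the carbonyl group on C3 is s-trans.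

Go to C2, the atom that carries the varied chain, and its new bond C3-C2. What charge do you find there? The methoxymethyl member has C2 with a charge of -0.04 e at the transition state of the methoxymethyl member, and the ethoxy member has C2 with a charge of -0.06 e at the transition state of the ethoxy member.

What about the forming bonds, then, and the other reacting atoms? The two members are about the same in the mean share of their change in bond order that the two forming bonds have made, the charge on C3, the charge on N1, the charge on C8 and the synchronicity, all at the transition state.

Where does the step end? The ethoxy member arrives at `C=C[C@:3]1(C(=O)OC)[N:5]=[N:1][CH:8]=[C:2]1COCC`, the same ring as in the methoxymethyl member, with its own chain on C2. For the two ends of the step, the reaction energy in electronic energy between the separate, relaxed molecules of the two sides at ωB97M-V/def2-TZVP//B3LYP-D3(BJ)/def2-SVP in the gas phase for the methoxymethyl member, -43.5 kcal/mol, and that for the ethoxy member, -44.1 kcal/mol, are about the same.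

Now set a second pair of barriers beside the first, and judge for yourself. The barrier in electronic energy above the separated molecules at B3LYP-D3(BJ)/def2-SVP in the gas phase for the methoxymethyl member, 14.6 kcal/mol, and that for the ethoxy member, 14.3 kcal/mol, are about the same.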